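`CC(C)/[CH:4]=[S+:6]/[O-:9].Clc1ccc([C:5]#[CH:1])cc1`

An isopropyl group and a hydrogen sit on C4 of the sulfine `CC(C)/[CH:4]=[S+:6]/[O-:9]`, and C4 is double-bonded to S6, which carries O9. As drawn, S6 bears a positive formal charge and O9 a negative one. The second molecule is the alkyne `Clc1ccc([C:5]#[CH:1])cc1`: C1 is its terminal carbon and bears a hydrogen, and C5 bears a phenyl ring with chlorine para to the triple bond. The product as drawn is `CC(C)[C@H:4]1[S:6][O:9][C:5](c2ccc(Cl)cc2)=[CH:1]1`.

The step drawn here, read from left to right, is a 1,3-dipolar cycloaddition of a sulfine (a thiocarbonyl oxide) to an alkyne. This sulfine has two forms, and this step starts from the one with the larger group on carbon across from the oxygen; its barrier and reaction energy count from that form alone.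

Which bonds are new? Two bonds form. C4-C1 joins the sulfine carbon to the terminal alkyne carbon, and O9-C5 joins the oxygen to the alkyne carbon that bears the aryl ring.

What becomes of the multiple bonds? C4-S6 drops to a single bond. C1-C5 is a triple bond in the alkyne and a double bond in the product.

What does the product look like at these atoms? The sequence C4, S6, O9, C5, C1 closes a ring of five atoms, and the C1-C5 double bond lies inside it. S6 and O9 carry no formal charge in the product. C4 is bonded to S6, C1, the isopropyl carbon and a hydrogen, and it is drawn with a defined configuration.

The structures are the gas-phase ones throughout, and a solvent model is laid on them in single-point calculations; as its zero a barrier has the separated molecules; the level is B3LYP-D3(BJ)/def2-SVP throughout, and the kind of energy is electronic. This step's barrier stands at 9.4 kcal/mol in the gas phase and at 10.8 kcal/mol in a conductor-like polarizable continuum model of toluene: the change of medium shifts the barrier by +1.4 kcal/mol. With 695 steps of this class counted, the shifts centre on a median of +1.7 kcal/mol, with eight of ten inside +0.9 kcal/mol to +2.3 kcal/mol; this step belongs to those counted and lies within that span. Should a further step of the class come up, the class's rule gives that step's barrier in the conductor-like model of toluene as the one in the gas phase plus 1.7 kcal/mol; the margin that goes with the estimate is 0.8 kcal/mol, the farthest that the span runs from its median; such a margin leaves the continuum model's own error aside. With this step's own numbers the rule reads 9.4 kcal/mol plus 1.7 kcal/mol, or 11.1 kcal/mol; in the conductor-like model of toluene the calculation finds 10.8 kcal/mol; the two lie 0.3 kcal/mol apart, inside the margin; the barrier in the gas phase, left as it is, lies 1.4 kcal/mol from the value computed in the conductor-like model of toluene. A basis as small as def2-SVP describes oxidised sulfur poorly. With the geometries unchanged, a better level, ωB97M-V/def2-TZVP, gives this step a gas-phase barrier of 21.0 kcal/mol.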